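Look at the bonds that have to change in `CC1=CC(=O)C2=C(CO)CC[C@@H]3C[C@]12OC(=O)[C:8]3=[CH2:5].C[C:6](C)C>>CC1=CC(=O)C2=C(CO)CC[C@@H]3C[C@]12OC(=O)[C:8]3[CH2:5][C:6](C)(C)C`. C5-C6 forms, and you have no bond to break. C5-C8 turns into a single bond. What about the unpaired electron? In the tert-butyl radical it sits on C6, and in the product it sits on C8. In kind, the step is an addition of a carbon radical to the methylene carbon of an alkene that bears a carbonyl group.

Now, what stands on the reacting atoms? C5 carries two hydrogens besides its link to C8. C6 carries three methyl groups. C8 is a ring atom: it carries the carbonyl carbon of a cyclic ester group and a ring carbon with one hydrogen.

That gives you two questions for the transition state. How far apart are C5 and C6 there? And how long is C5-C8? For reference, the substrate has a C5-C8 distance of 1.33 Å in the path's first minimum. At the saddle point, what do you see? The calculation returns a C5-C6 separation of 2.36 Å in the transition state, next to C5-C8 measuring 1.35 Å in the transition state. And on the product side? Your comparison there is C5-C6 measuring 1.56 Å at the end of the path and C5-C8 measuring 1.49 Å at the product end of the path.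

Now for the energies: numbers mean gas-phase electronic energy, counted from the complex of both partners. Both energies and geometries were computed with OrbMol v2, a neural network potential. So how high is the climb? You are facing a barrier that comes to 1.9 kcal/mol. And where does the step finish? The step closes with a reaction energy that comes to -29.2 kcal/mol from the first minimum to the last. The barrier is counted from one conformer and arrangement of the partners, and a lower one is not ruled out. The potential mimics ωB97M-V/def2-TZVPD.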